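Notes to self, groups on the reacting atoms to begin with. In `C/[CH:5]=[N:7]\[CH:3]=[N:8]\N>>C[CH:5]1[N:7]=[CH:3][N:8]1N`, C5 carries a methyl group and one hydrogen, C3 carries one hydrogen, N8 carries an amino group, and N7 carries nothing beyond its two neighbours in the chain, C5 and C3. By its class are meant the steps of two public data sets, computed anew, that share its pattern of bonds formed, broken and changed in order between the same elements.

The reactant is an open chain, and the reacting atoms run C5, N7, C3, N8 along it. C5-N7 and C3-N8 are drawn as double bonds, with C3-N7 as the single bond between them. Stereo as drawn: the methyl group and C3 are cis across C5-N7, while N7 and the amino group are trans across C3-N8. C5 and N8 are the two ends of this stretch, each with its substituent. One molecule goes in and one comes out, with no atom lost or gained: reactant and product are isomers.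

The changes, bond by bond. C5-N8 forms, joining the two ends of the stretch. C5-N7 drops to a single bond. C3-N7 rises to a double bond. C3-N8 drops to a single bond. No bond breaks, and the methyl and amino groups keep their attachments. At the saddle point the reacting atoms form a ring of four atoms.

New in the product is a four-membered ring with one double bond. C5 now bears the methyl group, a hydrogen and two ring nitrogens, and the structure as drawn gives no configuration there. N8 now bears the amino group and two ring carbons.

On geometries from B3LYP-D3(BJ)/def2-SVP throughout: electronic energies in the gas phase, with barriers from the minimum at the reactant end of the path. From M06-2X/def2-TZVP to ωB97M-V/def2-TZVP this step's barrier goes from 34.8 kcal/mol to 32.8 kcal/mol: by -2.0 kcal/mol. Over 33 steps of the class, computed alike, that change has a median of -1.9 kcal/mol; its middle eight tenths run from -2.3 kcal/mol to -1.4 kcal/mol: this step lies inside that span. Add the class's median to a barrier at M06-2X/def2-TZVP: in eight of ten or more of these steps the sum lay within 0.5 kcal/mol of the barrier at ωB97M-V/def2-TZVP; on a next step of the class allow for as much. For this step too the sum came within the allowance: 32.9 kcal/mol, 0.1 kcal/mol from its barrier at ωB97M-V/def2-TZVP; with nothing added the two barriers lie 2.0 kcal/mol apart; this step is itself among the 33 steps counted.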